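In the reactant `CC(C)(C)O[C:7](/[CH:6]=[N:5]/C)=[N+:3]=[N-:4]`, C7 bears a tert-butoxy group through its oxygen and also the diazo unit, with N3 bound to C7 and N4 as the terminal nitrogen. Next to C7 stands C6, which bears one hydrogen and is double-bonded to N5, and N5 bears a methyl group. The product is `CC(C)(C)O[c:7]1[cH:6][n:5](C)[n:4][n:3]1`. The step drawn here, read from left to right, is a ring closure of an alpha-diazoimine to a 1,2,3-triazole. The reactant holds an open chain of five atoms, N5, C6, C7, N3 and N4, with a formal positive charge on N3 and a formal negative charge on N4. The imine nitrogen N5 and the terminal nitrogen N4 stand at the two ends of this chain, and the new bond N5-N4 joins them. As drawn, C6-C7 rises to a double bond, and N5-C6 and C7-N3 each drop to a single bond. In the five-membered ring that results, N5 bears the methyl group, C7 the tert-butoxy group and C6 one hydrogen, N3 and N4 bear no substituent, and the two formal charges are gone. Geometries from B3LYP-D3(BJ)/def2-SVP; on them electronic energies in the gas phase, barriers from the reactant at its lowest located minimum. This step's barrier is 6.3 kcal/mol at B3LYP/def2-SVP and 6.1 kcal/mol at B3LYP-D3(BJ)/def2-SVP: it moves by -0.2 kcal/mol. Its class, 80 steps computed alike, has a median of -0.6 kcal/mol for that change, with eight of ten from -1.1 kcal/mol to +0.1 kcal/mol: this step lies inside that span. Here the allowance outweighs the class's median move, -0.6 kcal/mol; take the barrier at B3LYP/def2-SVP of a next step computed alike and add the median of its class; the barrier at B3LYP-D3(BJ)/def2-SVP should lie within 0.7 kcal/mol of that: the sum lay that near in eight of ten or more of the steps counted. This step's own barriers, 6.3 kcal/mol at B3LYP/def2-SVP and 6.1 kcal/mol at B3LYP-D3(BJ)/def2-SVP, differ by 0.2 kcal/mol; adding the median gives 5.7 kcal/mol and leaves 0.4 kcal/mol: within the allowance; here the barrier at B3LYP/def2-SVP taken as it is lies nearer than the sum. The 80 steps counted include this step.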